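The bonds to be made and broken are read from the reaction as drawn, `[H]/[N:8]=[CH:3]\NC.O=[CH:4][CH2:7][NH2:2]>>[NH:2]=[CH2:7].CN[CH:3]([NH2:8])[CH:4]=O`: C4-C3 and H2-N8 form, C7-C4 and N2-H2 break. The steps of its class are taken from two public data sets and computed anew: those in which the same pattern of bonds between the same elements forms, breaks and changes in order.

The left-hand molecule, `[H]/[N:8]=[CH:3]\NC`, is an amidine. C3 carries one hydrogen, a double bond to N8 and a single bond to a second nitrogen, and that nitrogen bears one hydrogen and a methyl group. N8 carries one hydrogen of its own. The other molecule, `[NH2:2][CH2:7][CH:4]=O`, is aminoacetaldehyde, a chain of two carbons with an amino group at one end and an aldehyde at the other. C4 is the aldehyde carbon: it bears the doubly bonded oxygen, one hydrogen and C7. C7 is a methylene group between C4 and N2. N2 is a primary amine nitrogen with two hydrogens, and H2 is one of them. All four molecules in the reaction are neutral, with no formal charge on any atom.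

The whole aldehyde unit leaves C7: C4 keeps its oxygen and its hydrogen, and C4-C3 is its new bond. H2 passes from N2 to N8. C7-N2 rises to a double bond, and C3-N8 drops to a single bond. At the saddle point the reacting atoms form a ring of six atoms: C3, C4, C7, N2, H2 and N8.

Two molecules come out. One is `[CH2:7]=[NH:2]`, with two hydrogens on C7 and one on N2. The other is `CN[CH:3]([NH2:8])[CH:4]=O`, in which C3 now bears the aldehyde carbon C4, an amino group built on N8, the methylamino group and one hydrogen.

Electronic energies in the gas phase, barriers from the separated molecules; both levels on geometries from B3LYP-D3(BJ)/def2-SVP. Between M06-2X/def2-TZVP and ωB97M-V/def2-TZVP this step's barrier moves by +1.4 kcal/mol: from 69.8 kcal/mol to 71.2 kcal/mol. For that change the class's median is +1.9 kcal/mol over 88 steps computed alike; eight of ten lie between +0.4 kcal/mol and +2.6 kcal/mol; this step lies inside that span. For a next step of this class computed alike: add the class's median to the barrier at M06-2X/def2-TZVP and allow for 1.5 kcal/mol: in eight of ten or more of these steps the sum lay that near the barrier at ωB97M-V/def2-TZVP. For this step the sum is 71.7 kcal/mol and the barrier at ωB97M-V/def2-TZVP 71.2 kcal/mol: 0.5 kcal/mol apart, within the allowance; without the median added the miss is 1.4 kcal/mol; this step is one of the 88 steps counted.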